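`[cH:6]1cccc(C(F)(F)F)[c:4]1[NH:1][C:3](=[O:5])[c:8]1ccc(Sc2ccc(O)cc2)c[cH:7]1`

A phenol ring is joined through a sulfur atom to a benzene ring, and that ring carries, para to the sulfur, the carbonyl carbon C3, attached at C8. C3 holds O5 and N1, and N1 holds H1 and C4 of a further benzene ring. That last ring bears a trifluoromethyl group on the carbon beside C4, with C6 on the other flank. The structure is `[cH:6]1cccc(C(F)(F)F)[c:4]1[NH:1][C:3](=[O:5])[c:8]1ccc(Sc2ccc(O)cc2)c[cH:7]1`. The moving part is the bond C3-N1, with O5 at its carbon end and with C4 and H1 at its nitrogen end. What happens here is a rotation around the bond from carbon to nitrogen in an N-aryl amide.

The forecaster began from the amide bond C3-N1, where the electrons on N1 feed into the carbonyl, and judged that turning it would break this overlap, leaving the lost resonance as the main part of the barrier. This case looked weaker than a simple alkyl amide, for the aryl ring on N1 competes for those electrons, the trifluoromethyl group makes that ring electron-poor, and the benzoyl ring with its para sulfur gives a little to the carbonyl. The gas phase offered no stabilisation of the polar ground state, which pushed the estimate down further. At the saddle point the forecaster pictured N1 pyramidalising, with its lone pair lying in the carbonyl plane and C3-N1 relaxing toward a single bond. The start seemed the usual arrangement, with C4 beside O5, the hydrogen on C6 touching O5, and the trifluoromethyl group near H1 with a weak attraction to fluorine. The end placed the aryl ring against the benzoyl ring, which cost repulsion and gave up those contacts, though the forced ring twist and some face-to-face attraction between the rings were thought to soften the penalty.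

The origin of both geometries and energies is a neural network potential, OrbMol v2. The calculation now tests that forecast, with the geometry first. C4 and H1 trade places: C4 is on the side of O5 in the starting form, H1 in the final form. C3-N1 is 1.38 Å in the starting form, 1.45 Å at the top of the barrier and 1.38 Å in the final form. The guess for the axis at the transition state, 1.43 Å, turned out 0.02 Å too short. In the starting form the torsion angle O5-C3-N1-H1 is about 175°, at the top of the barrier 72°, in the final form about 10°. The torsion O5-C3-N1-C4 is about -5° in the starting form, -64° at the top of the barrier and about -155° in the final form. The angle sum at N1 goes from 360° in the starting form to about 345° at the top of the barrier and to 359° in the final form. N1-C4 turns as well on the way. The tilt about N1-C4, counted from flat, goes from about 15° in the starting form to about 25° at the top of the barrier and to about 35° in the final form. The group joined through C3-C8 turns as well. In the starting form the twist about C3-C8 (zero when flat) is about 25°, at the top of the barrier about 5°, in the final form about 40°. The potential aims to copy ωB97M-V in def2-TZVPD. At the top of the barrier both groups on N1 lean toward O5, one on each face of the carbonyl plane.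

The energies complete the answer. Numbers mean gas-phase electronic energy, measured from the first minimum, except where stated. The path crosses a 12.7 kcal/mol barrier in electronic energy. The path started from a single starting conformer. On the barrier in electronic energy the forecaster offered 15.0 kcal/mol, which is 2.3 kcal/mol too high. Thermal treatment yields 12.2 kcal/mol as the free energy of activation at 298 K (low modes after Grimme). The profile also gives 9.9 kcal/mol in electronic energy for the reverse step. The second minimum sits 2.8 kcal/mol above the first in electronic energy. The guess for end minus start in electronic energy, 3.8 kcal/mol, came out 1.0 kcal/mol too high. In free energy at 298 K the end lies at 2.7 kcal/mol against the start. Just one of the two ways over the top was computed.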